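`COC(=O)[CH:9]=[N+:6]=[N-:1].C/[CH:7]=[N:3]/C`

The ring of atoms in which the bonds change has five members: C9, N6, N1, N3 and C7. Drawn from left to right, the reaction is `COC(=O)[CH:9]=[N+:6]=[N-:1].C/[CH:7]=[N:3]/C>>COC(=O)[C@@H:9]1[N:6]=[N:1][N:3](C)[C@H:7]1C`. As drawn, from left to right, this step is a 1,3-dipolar cycloaddition of a diazo compound to an imine. In the diazo compound, C9 carries the ester group and one hydrogen and is joined to N6, which carries a positive formal charge; N1, at the end of the chain, carries a negative one. In the imine, C7 carries a methyl group and one hydrogen, N3 carries a methyl group, and a double bond joins C7 to N3. Two bonds form, C9-C7 and N1-N3, and they close the ring. C9-N6 drops to a single bond, and so does C7-N3. In the drawn product N6 and N1 are joined by a double bond inside the ring, the formal charges are gone, C9 still bears the ester group, N3 and C7 still bear their methyl groups, and C9 and C7 are stereocentres.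

Energies come next, and barriers are counted from the complex of the two partners; unless something else is named they are given in electronic energy, in the gas phase, at B3LYP-D3(BJ)/def2-SVP. Bond orders come with them, and the bond orders are of Wiberg's kind, in the IAO basis and the charges are IAO charges. Along the path the bonds change in one stage. The distances to read are those between C9 and C7 and between N1 and N3, the two pairs of atoms that are unbonded in the drawn reactants. In the calculation, 2% into the stretch of the path in which the bonds change, the electronic energy at B3LYP-D3(BJ)/def2-SVP in the gas phase stands at 14.3 kcal/mol above the complex of the two partners; C9-C7 is 2.56 Å long (bond order 0.07), N1-N3 is 2.48 Å long (0.05).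

Where does the transition state lie? The transition state lies at 41% of the stretch of the path in which the bonds change. In the optimised structure the ester carbonyl group on C9 is s-trans: its oxygen lies on the side of its bond to C9 away from the double bond C9-N6. The same two pairs of atoms are the ones to read at this saddle point, C9 with C7 and N1 with N3. 41% into the stretch of the path in which the bonds change, the electronic energy at B3LYP-D3(BJ)/def2-SVP in the gas phase stands at 28.2 kcal/mol above the complex of the two partners; C9-C7 is 2.07 Å long (bond order 0.45), N1-N3 is 2.08 Å long (0.38). At 41% of that stretch the path is not yet at its end: the energy there lies 39.1 kcal/mol above the minimum at the product end of the path. The calculation gives a -10.9 kcal/mol reaction energy in electronic energy between the minima at the two ends of the path at B3LYP-D3(BJ)/def2-SVP in the gas phase.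

How high is the barrier of this step? The climb comes out as a barrier of 28.2 kcal/mol in electronic energy above the complex of the two partners at B3LYP-D3(BJ)/def2-SVP in the gas phase, and beside it stands a barrier of 29.6 kcal/mol in electronic energy above the complex of the two partners at ωB97M-V/def2-TZVP//B3LYP-D3(BJ)/def2-SVP in the gas phase. How far have the bond changes come at the transition state? Judged by how far the bond changes have come at the transition state, 39% on average (under 40% early, over 60% late), the transition state is early; the per cent of the stretch says where it lies on the way, which is another measure.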